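What forms and what breaks in this step, `[Pd:4](<-[C:2]1N(C=CN1c1c(C)cccc1C)c1c(cccc1C)C)([Br:1])[C@H:3](C(=O)OC)[CH2:6]c1cc(C(=O)N[C@@H]2CN3CCC2CC3)c2n(c1)ccn2>>[PdH:4]<-1(<-[C:2]2N(C=CN2c2c(C)cccc2C)c2c(C)cccc2C)([Br:1])<-[CH:3](C(=O)OC)=[CH:6]1c1cc(c2n(ccn2)c1)C(N[C@@H]1CN2CCC1CC2)=O`? As drawn, Pd4-H6 forms, and C6-H6 breaks; C6 joins Pd4 as part of the bound alkene. What happens here is the loss of a beta hydrogen from a palladium alkyl to the metal. I look at the metal next. The ligands of Pd4 at the start include a dixylyl imidazolylidene carbene and bromide. C3 carries a methyl ester. C6 carries a fused heteroaryl ring, and an amide links that ring to a bridged bicyclic amine. It is not drawn, but at the start H6 and C6 are already held by Pd4, an agostic contact. On Pd4, C3 lies opposite C2 at the start and the former H6 opposite Br1 at the end; forms with the ligands rearranged were not computed. The source of both energies and geometries is OrbMol v2, a neural network potential.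

The forecaster, shown the drawing, the type of step and a note on the start, and no number, reasoned that the start already lay far along the path, with H6 leaning on the metal, the C6-H6 bond stretched and a site on the metal almost open. Little reorganisation remained, it thought, only H6 sliding onto the metal while C3 and C6 tightened toward a double bond, and it looked for a small barrier, far below that of an unassisted alkyl. The strong carbene donor sat opposite C3, a poor pairing, and it judged that turning C3 into one end of a side-on alkene would ease this, while H6 would end comfortably opposite the bromide. It weighed the ester on C3 as a weakener of that carbon's donation yet a help to back-donation into the new alkene, and the heteroaryl ring on C6 as a support for the forming double bond that added some bulk at the metal, with the xylyl flanks crowding the plane only modestly. These gains, it reckoned, offset the cost of breaking C6-H6, which put the end slightly below the start, not far from thermoneutral. With the energies near balance, it pictured a central saddle with the hydride already largely on the metal, the metal-hydrogen distance only a little longer than at the end and the carbon-hydrogen bond well stretched.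

Now the calculation. I follow H6 first, from carbon to metal. In the reactant form C6-H6 is 1.23 Å, at the saddle point 1.66 Å. For C6-H6 at the transition state the forecast stood at 1.48 Å, 0.18 Å too short. Pd4-H6 goes from 1.56 Å in the transition structure to 1.54 Å in the product form. The guess of 1.60 Å for Pd4-H6 at the saddle point lay 0.04 Å too long. Then I turn to the carbon pair. Pd4-C6 is 2.26 Å in the reactant form and 2.22 Å at the saddle point. Pd4-C3 goes from 2.05 Å through 2.13 Å in the transition state to 2.24 Å. C3-C6 passes from 1.47 Å in the reactant form to 1.41 Å at the transition state and to 1.37 Å in the product form. At the end the two groups on the bound alkene stand on opposite sides of the double bond. Then come the ligands that stay on the metal. Pd4-C2 reads 2.02 Å in the transition state, against 2.05 Å in the reactant form and 1.99 Å in the product form. In the reactant form Pd4-Br1 is 2.44 Å, at the saddle point 2.49 Å, in the product form 2.54 Å. The angle C2-Pd4-H6 is 87° at the saddle point and 80° in the product form. Last come the energies. OrbMol v2 approximates ωB97M-V/def2-TZVPD, and a small network taught at this level on similar steps corrected the electronic energies. Zero-point energy is missing from the electronic energies, and a hydrogen moves in this step. Counting starts at the starting form, with gas-phase electronic energy. I find a saddle point 1.9 kcal/mol above the start. A single starting conformer underlies the barrier. The guess for the barrier, 4.0 kcal/mol, lay 2.1 kcal/mol too high. Counted from the start, the final form is 1.8 kcal/mol lower. For end minus start the forecast stood at -1.0 kcal/mol, 0.8 kcal/mol too high. In one direction, forward or back, the barrier is near the error of the method.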